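The reactant `C#[C:2][N+:5](C)([O-:4])[C:3](C)=O` holds a nitrogen, N5, with four substituents and a formal positive charge. On N5 sit the oxide oxygen O4, which carries the formal negative charge, a methyl group, the acetyl carbon C3 and the alkyne carbon C2. C2 is the inner carbon of a terminal ethynyl group. C3 bears a methyl group and the carbonyl oxygen.

The product `C#[C:2][O:4][N:5](C)[C:3](C)=O` has the same atoms in another order. The ethynyl group now hangs on O4, and O4 stands between C2 and N5. N5 keeps its methyl group and its acetyl group, and both formal charges are gone.

Two bonds tell the story as drawn. O4-C2 forms and N5-C2 breaks. The bond between N5 and O4 stays throughout, so O4, N5 and C2 make up a ring of three atoms while C2 passes from one neighbour to the other.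

What is open can be put as questions. Where do O4 and C2 stand at the start of the stretch in which the bonds change, and what does the molecule cost there? How high is the top of the path, and where along the stretch does it lie? Do the two bonds change as one, or in some order? And where does the path end in energy?

Two conventions come before any number. On the energies, barriers are counted from the minimum at the reactant end of the path; unless something else is named they are given in electronic energy, in the gas phase, at B3LYP-D3(BJ)/def2-SVP. On the bonding, the bond orders are of Wiberg's kind, in the IAO basis and the charges are IAO charges.

The place to look at the start is the gap between O4 and C2, two atoms that share N5 as a neighbour, and beside it the bond that still ties C2 to N5. The calculation gives that at 1% of the stretch of the path in which the bonds change the electronic energy at B3LYP-D3(BJ)/def2-SVP in the gas phase is 11.3 kcal/mol above the minimum at the reactant end of the path, with O4-C2 at 1.91 Å (bond order 0.21), N5-C2 at 1.38 Å (1.00).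

The next thing to ask about is the summit. The calculation gives a barrier in electronic energy above the minimum at the reactant end of the path at B3LYP-D3(BJ)/def2-SVP in the gas phase that comes to 16.3 kcal/mol. A second treatment of the same geometries gives a barrier in electronic energy above the minimum at the reactant end of the path at ωB97M-V/def2-TZVP//B3LYP-D3(BJ)/def2-SVP in the gas phase that comes to 18.3 kcal/mol.

Where on the stretch is this summit found? According to the calculation, the transition state lies at 26% of the stretch of the path in which the bonds change.

Then comes the question of sequence, which the drawn structures leave open. The calculation shows that along the path O4-C2 changes before N5-C2.

What remains is the product end. There the thing to look at is C2 again, this time its distance to the nitrogen it has left and to the oxygen that now carries it. The calculation finds that at 100% of the stretch of the path in which the bonds change the electronic energy at B3LYP-D3(BJ)/def2-SVP in the gas phase is -8.8 kcal/mol above the minimum at the reactant end of the path, with O4-C2 at 1.32 Å (bond order 1.10), N5-C2 at 1.94 Å (0.07).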